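How high is the climb for this step: `CC(=O)/[C:9](=[CH:7]/[CH-:8][N+:4](C)=[CH2:6])[CH3:1]>>CC(=O)[C:9](/[CH:7]=[CH:8]\[N:4](C)[CH3:6])=[CH2:1]`? The step drawn here, read from left to right, is a [1,6] shift of hydrogen from a methyl group, cis to the dipole on the far carbon of the vinyl group, to the methylene end of a vinyl azomethine ylide, giving an N-methyl-1-aminodiene.

Read the left side atom by atom. C9 bears an acetyl group and the methyl carbon C1, and it is double-bonded to C7. C7 is joined to C8, which carries the formal negative charge. C8 is bonded to N4, which carries the formal positive charge, a methyl group of its own and a double bond to the methylene carbon C6. On the right side both formal charges are gone, C6 has become a methyl carbon on a neutral nitrogen, and C1 has become a methylene carbon. One hydrogen changes hands: H1-C6 forms and H1-C1 breaks. The chain linking C1 to C6 runs through C9, C7, C8 and N4, six atoms counted with both ends. The drawing rearranges that chain as well. C1-C9 rises to a double bond, C9-C7 drops to a single bond, C7-C8 rises to a double bond, and N4-C6 drops to a single bond.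

That leaves some plain questions. How long are the two bonds to H1 at the transition state? How far has each one come? Does H1 travel as a proton, as a hydride or as something in between?

Begin with the lengths. The two ends of the path come with H1-C1 at 1.11 Å at the reactant end of the path and H1-C6 at 1.11 Å at the product end of the path. The optimised structure in between carries a single imaginary frequency of 1066i cm-1, and it has 1.46 Å for H1-C6 and 1.30 Å for H1-C1 at the transition state. How is the motion of that mode shared out? Of the stretching of the two forming and breaking bonds in the imaginary mode, H1-C6 makes up 57%.

Now the progress of each bond. Bond orders are Wiberg bond orders in the IAO basis and charges are IAO charges, at B3LYP-D3(BJ)/def2-SVP. The calculation finds an H1-C6 bond order of 0.39 at the transition state and an H1-C1 bond order of 0.55. H1-C6 has covered 38% of the way to its product bond order, and H1-C1 has covered 40% of the way to its product bond order. Which of the two has come further? H1-C1 and H1-C6 are about equally far along at the transition state. On average the two forming and breaking bonds stand at 39% of their change in bond order at the transition state, and the transition state is early.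

What about the chain in between? Its carbon links show a C1-C9 bond order of 1.27 at the transition state, a C9-C7 bond order of 1.35 and a C7-C8 bond order of 1.49. At the nitrogen end stands an N4-C6 bond order of 1.24. Overall, the path runs in one stage.

Back to the charge on the travelling atom. Following it along the path gives H1 with a charge of 0.12 e at the reactant end of the path and H1 with a charge of 0.13 e at the transition state. The carbon it leaves shows C1 with a charge of -0.39 e at the reactant end of the path and C1 with a charge of -0.34 e at the transition state. The carbon receiving it shows C6 with a charge of -0.27 e at the reactant end of the path and C6 with a charge of -0.26 e at the transition state.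

So to the price of the step. The setting, unless another is named: electronic energy, ωB97M-V/def2-TZVP//B3LYP-D3(BJ)/def2-SVP, the gas phase, with a barrier measured from the minimum at the reactant end of the path. The calculation puts the step at a barrier that comes to 6.8 kcal/mol in electronic energy above the minimum at the reactant end of the path at ωB97M-V/def2-TZVP//B3LYP-D3(BJ)/def2-SVP in the gas phase. Does a solvent model move that figure? At B3LYP-D3(BJ)/def2-SVP, in electronic energy, a conductor-like polarizable continuum model of acetonitrile in place of the gas phase raises the barrier, counted from the minimum at the reactant end of the path, by 1.1 kcal/mol.

Where does the step end? It closes with a -20.1 kcal/mol reaction energy in electronic energy between the minima at the two ends of the path at ωB97M-V/def2-TZVP//B3LYP-D3(BJ)/def2-SVP in the gas phase.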